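`CC(C)[C:6]([C:4]1=[C:5]([CH3:9])CCC1)=[O:1]>>CC(C)/[C:6](=[C:4]1\CCC[C:5]1=[CH2:9])[OH:1]`

`Clc1ccc([C:6]([C:4]2=[C:5]([CH3:9])CCC2)=[O:1])cc1>>Clc1ccc(/[C:6](=[C:4]2\CCC[C:5]2=[CH2:9])[OH:1])cc1`

As drawn, from left to right, either reaction is a [1,5] sigmatropic shift of hydrogen from a methyl group, cis to the carbonyl group, to the oxygen of an enone or enal, giving a dienol.

The single change between the two structures is the group on C6: an isopropyl group in the isopropyl member, a 4-chlorophenyl group in the 4-chlorophenyl member. The isopropyl group is attached through its central carbon. The 4-chlorophenyl group is attached through a benzene ring carbon, and the chlorine stands at the opposite ring position. Everything else in the two reactants is the same. A five-membered carbon ring contains a double bond between C4 and C5. C4 carries the ketone carbon C6, which is double-bonded to O1, and C5 carries the methyl carbon C9, one of whose hydrogens is H9. In both reactions, H9-O1 forms and H9-C9 breaks. As drawn, C9-C5 rises to a double bond, C5-C4 drops to a single bond, C4-C6 rises to a double bond, and C6-O1 drops to a single bond. The varied group therefore sits on an atom that keeps its three neighbours, directly next to O1, the atom that receives H9, and it is also next to C4. Each product has a methylene group, C9, double-bonded to the ring at C5. Its neighbouring ring atom C4 is double-bonded to C6 outside the ring, and C6 carries the hydroxyl oxygen O1 and the varied group.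

At 1.0 kcal/mol or less a gap counts as too close to call; either member's barrier starts from the reactant at its lowest located minimum; each structure is optimised at B3LYP-D3(BJ)/def2-SVP, and the harmonic frequencies are computed on it at the same level; every barrier below is computed at B3LYP-D3(BJ)/def2-SVP in the gas phase; a free energy here means 298.15 K and an ideal gas at 1 atm for every molecule.

In electronic energy, the isopropyl member has a barrier of 29.2 kcal/mol and the 4-chlorophenyl member one of 28.2 kcal/mol, a gap of 1.0 kcal/mol: too close to call.

The isopropyl member's barrier stands at 27.6 kcal/mol and the 4-chlorophenyl member's at 26.5 kcal/mol in free energy; between the two lies a gap of 1.1 kcal/mol, the 4-chlorophenyl member being the lower.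

Going from electronic energy to free energy, the barrier of the isopropyl member moves by -1.6 kcal/mol, that of the 4-chlorophenyl member by -1.7 kcal/mol; taken as the 4-chlorophenyl member's barrier less the isopropyl member's, the gap is -1.0 kcal/mol in electronic energy and -1.1 kcal/mol in free energy, a move of 0.1 kcal/mol.

Taking the counted pairs of the class together, 93 pairs of 86 reactions, barriers move by 1.5 kcal/mol in the median, gaps by 0.3 kcal/mol, each taken without its sign; in eight of ten pairs the gap moves by 0.6 kcal/mol at most; among the 36 pairs with a called gap in electronic energy the order is the same in free energy for 28, the other way round for none and too close to call for 8; the count takes in this pair too.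

When a further pair of the class is taken up, what the gap is in electronic energy serves as the estimate in free energy, and eight of ten stay within 0.6 kcal/mol of that; a single barrier is another matter: its median move, 1.5 kcal/mol, is at least twice the gap's, 0.3 kcal/mol; these numbers are on the change of the kind of energy alone, not on how true the harmonic treatment is.

Here the gap moves by 0.1 kcal/mol, which is within the allowance of 0.6 kcal/mol; the order of the two is too close to call in electronic energy and called in free energy, with the 4-chlorophenyl member the lower.

How often such an estimate holds was counted on some computed cases of the class; for further cases it may hold less often.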